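`Br[c:3]1o[cH:8][cH:9][cH:6]1.O=C1C=C(F)C(=O)[CH:2]=[CH:7]1`

Two carbon-carbon bonds have to be made in this step: C3-C7 forms and C8-C2 forms, and as drawn no bond breaks. The partners are the furan `Br[c:3]1o[cH:8][cH:9][cH:6]1`, whose C3 carries the bromine atom and whose C8 is the other carbon next to the ring oxygen, and the quinone `O=C1C=C(F)C(=O)[CH:2]=[CH:7]1`, which offers its C7-C2 double bond on the side of the ring opposite the fluorine-bearing carbon. The remaining changes can be read from the drawn structures. C3-C6 drops to a single bond, C9-C8 drops to a single bond, and C7-C2 drops to a single bond, while C6-C9 rises to a double bond. The product `O=C1C(F)=CC(=O)[C@@H:7]2[C@H:2]1[C@@H:8]1[CH:9]=[CH:6][C@@:3]2(Br)O1` keeps the furan oxygen as a bridge between C3 and C8, and the bromine stays on C3, now a carbon with four single bonds.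

At the saddle point the reacting atoms C3, C6, C9, C8, C2 and C7 form a ring of six atoms, and the approach is endo. This saddle point and the minima on both sides of it were optimised at B3LYP-D3(BJ)/def2-SVP in the gas phase; each of the other levels considered here enters as a single point on those structures.

What such a case can show is limited to these levels and this one saddle point. How high is the barrier, and by how much does the number differ once the energy is evaluated at another level? One convention applies throughout: unless something else is named, an energy here is an electronic energy at B3LYP-D3(BJ)/def2-SVP in the gas phase, and a barrier is counted from the separated molecules.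

The shifts come before the barriers, and the levels are taken with the plain hybrid in its two double-zeta basis sets, then the triple-zeta basis set, then the range-separated method. For the Pople basis set, set against B3LYP-D3(BJ)/def2-SVP, B3LYP/6-31G(d)//B3LYP-D3(BJ)/def2-SVP raises the barrier, counted from the separated molecules, by 10.7 kcal/mol, both in electronic energy in the gas phase. With the basis set of the optimisation kept, set against B3LYP-D3(BJ)/def2-SVP, B3LYP/def2-SVP//B3LYP-D3(BJ)/def2-SVP raises the barrier, counted from the separated molecules, by 11.6 kcal/mol, both in electronic energy in the gas phase. In the triple-zeta single point, set against B3LYP-D3(BJ)/def2-SVP, B3LYP-D3(BJ)/def2-TZVP//B3LYP-D3(BJ)/def2-SVP raises the barrier, counted from the separated molecules, by 3.9 kcal/mol, both in electronic energy in the gas phase. For the remaining level, set against B3LYP-D3(BJ)/def2-SVP, ωB97X-D/def2-TZVP//B3LYP-D3(BJ)/def2-SVP raises the barrier, counted from the separated molecules, by 5.4 kcal/mol, both in electronic energy in the gas phase.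

The barriers themselves follow in the same order, starting from the level of the optimisation, where the endo saddle point has a barrier in electronic energy above the separated molecules at B3LYP-D3(BJ)/def2-SVP in the gas phase that comes to 11.6 kcal/mol. The single points then yield a barrier in electronic energy above the separated molecules at B3LYP/6-31G(d)//B3LYP-D3(BJ)/def2-SVP in the gas phase that comes to 22.3 kcal/mol and a barrier in electronic energy above the separated molecules at B3LYP/def2-SVP//B3LYP-D3(BJ)/def2-SVP in the gas phase that comes to 23.2 kcal/mol. The two triple-zeta evaluations give a barrier in electronic energy above the separated molecules at B3LYP-D3(BJ)/def2-TZVP//B3LYP-D3(BJ)/def2-SVP in the gas phase that comes to 15.5 kcal/mol and a barrier in electronic energy above the separated molecules at ωB97X-D/def2-TZVP//B3LYP-D3(BJ)/def2-SVP in the gas phase that comes to 17.0 kcal/mol.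

The reaction energies form a separate question: where does the tricyclic adduct lie against the two separate partners? At the level of the optimisation the computed value is a reaction energy of -8.4 kcal/mol in electronic energy between the separate, relaxed molecules of the two sides at B3LYP-D3(BJ)/def2-SVP in the gas phase. The two single points with the plain hybrid return a reaction energy of 0.8 kcal/mol in electronic energy between the separate, relaxed molecules of the two sides at B3LYP/6-31G(d)//B3LYP-D3(BJ)/def2-SVP in the gas phase and a reaction energy of 2.7 kcal/mol in electronic energy between the separate, relaxed molecules of the two sides at B3LYP/def2-SVP//B3LYP-D3(BJ)/def2-SVP in the gas phase. The triple-zeta single points complete the set with a reaction energy of -3.6 kcal/mol in electronic energy between the separate, relaxed molecules of the two sides at B3LYP-D3(BJ)/def2-TZVP//B3LYP-D3(BJ)/def2-SVP in the gas phase and a reaction energy of -9.7 kcal/mol in electronic energy between the separate, relaxed molecules of the two sides at ωB97X-D/def2-TZVP//B3LYP-D3(BJ)/def2-SVP in the gas phase.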